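The first thought on seeing the structures would be that the molecule with the charged nitrogen should react readily, with a filled frontier orbital that should lie high. The step as drawn is `C=C/[CH:1]=[N+:3](/C)[CH2-:4].CS[C:5]#[CH:8]>>C=C[C@H:1]1[N:3](C)[CH2:4][C:5](SC)=[CH:8]1`. The step drawn here, read from left to right, is a 1,3-dipolar cycloaddition of an azomethine ylide to an alkyne. Partner A is `C=C/[CH:1]=[N+:3](\[CH2-:4])C`, which bears C1, N3 and C4, and partner B is `[CH:8]#[C:5]SC`, which bears C5 and C8.

In partner A, C1 carries the vinyl group, N3 carries a methyl group and the formal positive charge, and C4 is a bare methylene end with the formal negative charge. In partner B, C5 carries the methylthio group and C8 carries the terminal hydrogen. Two bonds form, C1-C8 and C4-C5, and a ring of five atoms closes: C1, N3, C4, C5 and C8. In the product C1-N3 drops to a single bond, and C8-C5 ends as the double bond of the ring.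

The forecaster reasoned that partner B would be a poor acceptor. The methylthio group was thought to be a donor that should push the empty orbital of the alkyne upward. That should weaken the main interaction with partner A, and the barrier should come out higher than with an electron-poor alkyne. The two new bonds were expected to form unevenly. Conjugation with the vinyl group should spread density away from C1, and the larger frontier coefficient should then sit on C4. The forecaster reasoned that the sulfur lone pair would feed density toward C8, and that C5 would keep the larger coefficient in the accepting orbital. The pairing of C4 with C5 should therefore be the stronger interaction. C4-C5 should be the shorter of the two bonds at the transition state, and C1-C8 should stay longer. The step should be strongly exothermic, and the transition state should therefore come early, with both forming bonds still long.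

Geometry comes next. The optimised transition state has C1-C8 at 2.47 Å at the transition state. The forecast of 2.45 Å for C1-C8 is 0.02 Å shorter than the calculated value and counts as a hit. The other forming bond stands at C4-C5 at 2.46 Å. The forecast of 2.25 Å for C4-C5 is 0.21 Å shorter than the calculated value. For comparison, the finished ring has C1-C8 at 1.51 Å at the product end of the path and C4-C5 at 1.51 Å.

Bond orders are Wiberg bond orders in the IAO basis and charges are IAO charges, at B3LYP-D3(BJ)/def2-SVP. The two forming bonds carry a C1-C8 bond order of 0.20 at the transition state and a C4-C5 bond order of 0.21. The bonds inside the two partners show a C1-N3 bond order of 1.28, an N3-C4 bond order of 1.35 and a C8-C5 bond order of 2.54. C1-C8 stands at 18% of its change in bond order, and C4-C5 stands at 19% of its change in bond order. The two forming bonds have made 19% of their change in bond order on average. The blind forecast that the transition state would be early holds: this is an early transition state. Along the path the bonds change in one stage. C4-C5 and C1-C8 are about equally far along at the transition state.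

Charge has also begun to pass between the two molecules. Partner A has given up 0.16 e of charge at the transition state, and partner B has taken up 0.16 e of charge at the transition state. The frontier orbitals of the two partners come next. The gap from the HOMO of partner A to the LUMO of partner B at B3LYP-D3(BJ)/def2-SVP, 4.1 eV, is smaller than the gap from the HOMO of partner B to the LUMO of partner A at B3LYP-D3(BJ)/def2-SVP, 5.3 eV.

Now the energies. Here the level is ωB97M-V/def2-TZVP//B3LYP-D3(BJ)/def2-SVP in the gas phase, energies are told in electronic energy and a barrier is measured from the separated molecules, save where something else is named. Deforming each partner to its shape at the saddle point has a price. The electronic distortion energy of partner A at B3LYP-D3(BJ)/def2-SVP in the gas phase, 5.5 kcal/mol, and that of partner B, 6.0 kcal/mol, are about the same. Against that stands an electronic interaction energy of -15.4 kcal/mol between the two distorted partners at the transition state at B3LYP-D3(BJ)/def2-SVP in the gas phase. The whole step, from the two molecules to the ring, comes with a reaction energy of -84.7 kcal/mol at ωB97M-V/def2-TZVP//B3LYP-D3(BJ)/def2-SVP in the gas phase, in electronic energy, between the separate, relaxed molecules of the two sides. The climb to the saddle point from the bound pair comes out as a barrier of 3.5 kcal/mol at ωB97M-V/def2-TZVP//B3LYP-D3(BJ)/def2-SVP in the gas phase, in electronic energy, above the complex of the two partners. The saddle point itself carries a barrier of -2.1 kcal/mol at ωB97M-V/def2-TZVP//B3LYP-D3(BJ)/def2-SVP in the gas phase, in electronic energy, above the separated molecules. The blind forecast of 12.5 kcal/mol for the barrier in electronic energy above the separated molecules at ωB97M-V/def2-TZVP//B3LYP-D3(BJ)/def2-SVP in the gas phase lies 14.6 kcal/mol over the calculated value. The separated molecules first bind to a complex that lies 5.6 kcal/mol below them; the saddle point lies above that complex and below the separated molecules: hence the minus sign.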